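A: Begin with what the forecaster could see. It had the two drawn structures, the bonds that change, the method and the question. It had no energy, no length and no bond order from the calculation.

B: And the structures themselves?

A: The reactant is `C[c:3]1[c:6](O)[c:2](C)[nH][c:4]1O`, a five-membered ring of four carbons and one nitrogen. C4 and C2 are the two carbons next to the nitrogen. C4 bears a hydroxyl group and C2 a methyl group. C3 bears a methyl group and C6 a hydroxyl group.

B: What has to happen?

A: A new bond, C4-C2, forms across the ring. The product is `C[C:3]1=[C:6](O)[C:2]2(C)N[C:4]12O`. In it C4, C2 and the nitrogen make a three-membered ring, and C4, C3, C6 and C2 make a four-membered ring that shares the new bond.

B: How did the forecaster argue from that?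

A: The forecaster reasoned that the stabilization of the conjugated five-membered ring would be given up entirely. It reasoned that a tight bicyclic frame would have to be built at a further cost. The forecaster concluded that the product should lie high above the reactant.

B: And the substituents?

A: The forecaster thought that the hydroxyl and methyl groups would help the closure very little. If anything, they were expected to add something to the climb.

B: What did that mean for the transition state?

A: The forecaster inferred that a costly closure should put the transition state late on the path. It pictured the new bond as already formed to a good degree there. The length it chose for the closing contact was expected to lie between the separation in the reactant ring and a single bond in the product.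

B: Then the geometry. Where do the two carbons stand at the saddle point?

A: The calculation gives C4-C2 measuring 1.92 Å at the transition state, against C4-C2 measuring 1.48 Å at the product end of the path. On that distance: the blind forecast of 1.90 Å for C4-C2 at the transition state is 0.02 Å shorter than the calculated value and counts as a hit.

B: Is it a proper saddle point?

A: It carries a single imaginary frequency of 359i cm-1, and the path runs in one stage.

B: A length is one thing. How far has the bonding itself come?

A: A word on terms: by bond order is meant the Wiberg bond order in the IAO basis, by charge the IAO charge, at B3LYP-D3(BJ)/def2-SVP. The calculation finds C4-C2 with a bond order of 0.41 at the transition state, and C4-C2 has made 39% of its change in bond order.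

B: And the bonds around the ring?

A: There the calculation gives C4-C3 with a bond order of 0.98, C6-C3 with a bond order of 1.53 and C6-C2 with a bond order of 1.08.

B: Do the two closing carbons keep their charges?

A: The calculation puts 0.26 e on C4 at the reactant end of the path and 0.42 e on C4 at the transition state. Its partner carries -0.04 e on C2 at the reactant end of the path and -0.15 e on C2 at the transition state.

B: What follows for the place of the saddle point on the path?

A: On the position: the blind forecast that the transition state would be late does not hold: the transition state is early.

B: Now the energies. What is the convention?

A: Here energies are given in electronic energy at M06-2X/def2-TZVP//B3LYP-D3(BJ)/def2-SVP in the gas phase, unless something else is named, and a barrier is counted from the minimum at the reactant end of the path. For the closure as a whole the calculation gives a reaction energy in electronic energy between the minima at the two ends of the path at M06-2X/def2-TZVP//B3LYP-D3(BJ)/def2-SVP in the gas phase that comes to 63.7 kcal/mol.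

B: And how high is the climb?

A: The calculation gives an 83.6 kcal/mol barrier in electronic energy above the minimum at the reactant end of the path at M06-2X/def2-TZVP//B3LYP-D3(BJ)/def2-SVP in the gas phase. On the barrier: the blind forecast of 63.0 kcal/mol for the barrier in electronic energy above the minimum at the reactant end of the path at M06-2X/def2-TZVP//B3LYP-D3(BJ)/def2-SVP in the gas phase lies 20.6 kcal/mol under the calculated value.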